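Let us put the step on the board: `N#Cc1ccc([N:8]=[N+:2]=[N-:5])cc1.O=C[CH:3]=[CH2:6]>>N#Cc1ccc([N:8]2[N:2]=[N:5][CH2:6][C@@H:3]2C=O)cc1`.

The forecaster thought first of the cyano group on the aryl ring, which should pull electron density out of the azide and lower both of its frontier orbitals. The step drawn here, read from left to right, is a 1,3-dipolar cycloaddition of an azide to an alkene. Partner A is `N#Cc1ccc([N:8]=[N+:2]=[N-:5])cc1`, which bears N2, N5 and N8, and partner B is `[CH2:6]=[CH:3]C=O`, which bears C3 and C6.

Let us read the drawing with care. N8 sits on the aryl ring, N2 is the middle nitrogen and N5 is the terminal one. As drawn, N2 carries the formal positive charge and N5 the formal negative one. C3 carries the aldehyde group, and C6 is the methylene end of the double bond. N8-C3 and N5-C6 are the two bonds that form, and a five-membered ring closes in the product. N8-N2 drops to a single bond, and C3-C6 drops to a single bond.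

Now we go back to the forecaster's line of thought. The forecaster reasoned that partner A would be a poor donor but a decent acceptor. It expected the aldehyde group to make partner B an electron-poor alkene. The largest acceptor coefficient of that alkene should lie on C6, and C6 should bear partial positive character. The forecaster mistook the terminal nitrogen N5 for the most nucleophilic end of partner A, which in an azide is the substituted nitrogen, here N8. The forecaster inferred that N5-C6 would be the shorter of the two forming bonds, with N8-C3 staying longer. The frontier orbitals of the two partners should be matched but weakened, and the barrier should stay clear of the low end. The forecaster judged that neither new bond would be near its final length. It concluded that the transition state would be central.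

Now we turn to the calculation, and we start with the two forming bonds at the saddle point. Here we find N8-C3 measuring 2.16 Å at the transition state and N8-C3 measuring 1.46 Å at the product end of the path. The blind forecast of 2.36 Å for N8-C3 at the transition state is 0.20 Å longer than the calculated value.

For the bond at N5, the computed structure has N5-C6 measuring 2.02 Å and N5-C6 measuring 1.48 Å at the product end of the path. The blind forecast of 2.10 Å for N5-C6 at the transition state is 0.08 Å longer than the calculated value and counts as a hit.

We want bond orders next, so we fix their meaning on the board. Bond orders are Wiberg bond orders in the IAO basis and charges are IAO charges, at B3LYP-D3(BJ)/def2-SVP. How far have the new bonds come? We read a bond order of 0.31 for N8-C3 at the transition state and a bond order of 0.44 for N5-C6.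

What about the old bonds at this point? Inside partner A we see a bond order of 1.40 for N8-N2 and a bond order of 2.06 for N2-N5. Inside partner B we see a bond order of 1.46 for C3-C6.

Let us return to the new bonds and put their progress on the board. N8-C3 has made 32% of its change in bond order, and N5-C6 has made 44% of its change in bond order. On average the two forming bonds stand at 38% of their change in bond order. The structure carries a synchronicity of 0.85 at the transition state. The blind forecast that the transition state would be central does not hold: the saddle point is early.

Next come the frontier orbitals, read across the two partners. Partner A has the HOMO of partner A at -6.9 eV at B3LYP-D3(BJ)/def2-SVP and the LUMO of partner A at -2.1 eV at B3LYP-D3(BJ)/def2-SVP. Partner B has the HOMO of partner B at -7.1 eV at B3LYP-D3(BJ)/def2-SVP and the LUMO of partner B at -2.0 eV at B3LYP-D3(BJ)/def2-SVP. Set against each other, the gap from the HOMO of partner A to the LUMO of partner B at B3LYP-D3(BJ)/def2-SVP, 4.9 eV, and the gap from the HOMO of partner B to the LUMO of partner A at B3LYP-D3(BJ)/def2-SVP, 5.1 eV, are about the same.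

One more look at the shape of the path itself. The path runs in one stage.

That leaves the energies for the last corner of the board. Unless the sentence names something else, read every energy as electronic energy with zero-point energy at ωB97M-V/def2-TZVP on geometries from B3LYP-D3(BJ)/def2-SVP in the gas phase and every barrier as measured from the complex of the two partners. For the whole step we write down a reaction energy that comes to -20.0 kcal/mol between the minima at the two ends of the path, in electronic energy with zero-point energy at ωB97M-V/def2-TZVP//B3LYP-D3(BJ)/def2-SVP in the gas phase. The climb to the saddle point comes out as a 23.1 kcal/mol barrier above the complex of the two partners, in electronic energy with zero-point energy at ωB97M-V/def2-TZVP//B3LYP-D3(BJ)/def2-SVP in the gas phase. The blind forecast of 18.5 kcal/mol for the barrier in electronic energy with zero-point energy above the complex of the two partners at ωB97M-V/def2-TZVP//B3LYP-D3(BJ)/def2-SVP in the gas phase lies 4.6 kcal/mol under the calculated value.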